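How high is the barrier of this step, and how close can someone get to it from the structures alone?

Start with what the forecaster had. It could see the two structures, the bonds that change, the level, the medium and what was asked, and it could see no number from the calculation. The reaction in front of it was `C[Si](C)(C)[N:4]=[N+:8]=[N-:5].Fc1cc(F)cc([C:1]#[CH:6])c1>>C[Si](C)(C)[n:4]1[n:8][n:5][c:1](-c2cc(F)cc(F)c2)[cH:6]1`. As drawn, from left to right, this step is a 1,3-dipolar cycloaddition of an azide to an alkyne. Partner A is `C[Si](C)(C)[N:4]=[N+:8]=[N-:5]`, which bears N4, N5 and N8, and partner B is `[CH:6]#[C:1]c1cc(F)cc(F)c1`, which bears C1 and C6.

Read the drawing first. N4 bears the trimethylsilyl group, C1 bears the difluorophenyl ring, and C6 bears a hydrogen. Two bonds form, N4-C6 and N5-C1. The product holds a five-membered ring of three nitrogens and two carbons.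

From there the forecaster started to reason. The forecaster reasoned that the silyl group and the aryl ring would push the barrier up. The forecaster judged N4 the more nucleophilic end of the azide and C6 the more electrophilic end of the alkyne. It expected N4-C6 to be the shorter forming bond at the transition state. The forecaster pictured a reactant-like geometry with the pi systems largely intact, and it concluded that the transition state would be early.

Now turn to the calculation, and begin with the geometry. The calculation finds a transition state with a single imaginary frequency of 445i cm-1, and the path has a single stage. Take the nitrogen that carries silicon: the optimised structure has an N4-C6 distance of 2.11 Å at the transition state. The forecast of 2.18 Å for N4-C6 proved 0.07 Å too long, which counts as a hit. At the other end of the azide, the same structure has an N5-C1 distance of 2.23 Å. The forecast of 2.35 Å for N5-C1 proved 0.12 Å too long, which counts as a hit. N5-C1 at the transition state, 2.23 Å, is longer than N4-C6, 2.11 Å. For scale, the path also holds an N4-C6 distance of 1.36 Å at the product end of the path and an N5-C1 distance of 1.37 Å.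

How far have the bonds come? The bond orders are of Wiberg's kind, in the IAO basis and the charges are IAO charges, at B3LYP-D3(BJ)/def2-SVP. The two new bonds carry a bond order of 0.32 for N4-C6 at the transition state and a bond order of 0.28 for N5-C1. Inside the partners, the old bonds carry a bond order of 1.49 for N4-N8, a bond order of 2.12 for N8-N5 and a bond order of 2.47 for C6-C1. N4-C6 stands at 25% of its change in bond order, and N5-C1 stands at 22% of its change in bond order. On average the two forming bonds stand at 23% of their change in bond order. At the transition state, N4-C6 and N5-C1 are about equally far along. The blind forecast that the transition state would be early holds: the transition state is early.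

What does this geometry cost in energy? The level is ωB97M-V/def2-TZVP//B3LYP-D3(BJ)/def2-SVP in the gas phase, the energies are given in electronic energy with zero-point energy and a barrier is counted from the separated molecules, unless something else is named. As for the frontier orbitals, the gap from the HOMO of partner B to the LUMO of partner A at B3LYP-D3(BJ)/def2-SVP, 6.9 eV, is larger than the gap from the HOMO of partner A to the LUMO of partner B at B3LYP-D3(BJ)/def2-SVP, 5.5 eV. Reshaping the azide takes 19.3 kcal/mol of electronic energy to distort partner A into its transition-state shape at B3LYP-D3(BJ)/def2-SVP in the gas phase. The alkyne needs 10.5 kcal/mol of electronic energy to distort partner B into its transition-state shape at B3LYP-D3(BJ)/def2-SVP in the gas phase. Against these stands an electronic interaction energy of -13.1 kcal/mol between the two distorted partners at the transition state at B3LYP-D3(BJ)/def2-SVP in the gas phase. Over the whole step, the calculation gives a reaction energy of -65.0 kcal/mol in electronic energy with zero-point energy between the separate, relaxed molecules of the two sides at ωB97M-V/def2-TZVP//B3LYP-D3(BJ)/def2-SVP in the gas phase.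

That leaves the climb itself, the question you asked. One figure for it is a 16.6 kcal/mol barrier in electronic energy above the separated molecules at B3LYP-D3(BJ)/def2-SVP in the gas phase. The figure under the convention named above is a 22.4 kcal/mol barrier in electronic energy with zero-point energy above the separated molecules at ωB97M-V/def2-TZVP//B3LYP-D3(BJ)/def2-SVP in the gas phase. The blind forecast of 27.5 kcal/mol for the barrier in electronic energy with zero-point energy above the separated molecules at ωB97M-V/def2-TZVP//B3LYP-D3(BJ)/def2-SVP in the gas phase proved 5.1 kcal/mol too high.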